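`CO[C:9]1=[C:2](C)[O:7][C:1](=[O:8])[C:3]1=[O:4]`

I start with the groups. C9 carries a methoxy group, C2 carries a methyl group, and a double bond joins C9 to C2. C1 bears O8 as a carbonyl oxygen, and its neighbour C3 bears O4 the same way. O7 links C2 to C1. The reactant, `COC1=C(C)OC(=O)C1=O`, is a five-membered ring.

Now the step: `CO[C:9]1=[C:2](C)[O:7][C:1](=[O:8])[C:3]1=[O:4]>>CO[C:9]([C:2](C)=[O:7])=[C:3]=[O:4].[C-:1]#[O+:8]`. O7-C1 breaks. C1-C3 breaks. Both of those bonds end on C1, so C1 leaves with O8 as `[C-]#[O+]`. The ring is gone, and the open chain `CO[C:9](=[C:3]=[O:4])[C:2](C)=[O:7]` remains. O7-C2 rises to a double bond. C9-C2 drops to a single bond. C3-C9 rises to a double bond. C1-O8 rises to a triple bond.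

I have the bookkeeping. Now the energy. How high is the saddle point of this step above the ring? Does one saddle point carry one barrier, or several numbers? How much does the answer move with the method, and how much with the surroundings?

I fix the convention. What follows is electronic energy at ωB97M-V/def2-TZVP on geometries from B3LYP-D3(BJ)/def2-SVP in the gas phase wherever nothing else is named, with each barrier counted from the reactant at its lowest located minimum. On that footing, the calculation gives a 32.0 kcal/mol barrier in electronic energy above the reactant at its lowest located minimum at ωB97M-V/def2-TZVP//B3LYP-D3(BJ)/def2-SVP in the gas phase.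

That is my reference. Next I hold the structures still and change only the method. With the saddle point and the minima on both sides kept as optimised at B3LYP-D3(BJ)/def2-SVP, the barrier in electronic energy above the reactant at its lowest located minimum in the gas phase comes to 33.2 kcal/mol at B3LYP-D3(BJ)/def2-SVP, 34.5 kcal/mol at M06-2X/6-31G(d), 37.5 kcal/mol at PBE0-D3(BJ)/def2-TZVP, 34.4 kcal/mol at ωB97X-D/def2-TZVP and 32.0 kcal/mol at ωB97M-V/def2-TZVP.

Now I take the methods one at a time, each against the method that made the geometries. Going from B3LYP-D3(BJ)/def2-SVP to M06-2X/6-31G(d)//B3LYP-D3(BJ)/def2-SVP, in electronic energy in the gas phase, raises the barrier, counted from the reactant at its lowest located minimum, by 1.4 kcal/mol. Next, going from B3LYP-D3(BJ)/def2-SVP to PBE0-D3(BJ)/def2-TZVP//B3LYP-D3(BJ)/def2-SVP, in electronic energy in the gas phase, raises the barrier, counted from the reactant at its lowest located minimum, by 4.4 kcal/mol. Then, going from B3LYP-D3(BJ)/def2-SVP to ωB97X-D/def2-TZVP//B3LYP-D3(BJ)/def2-SVP, in electronic energy in the gas phase, raises the barrier, counted from the reactant at its lowest located minimum, by 1.2 kcal/mol.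

The surroundings remain. I take the two solvents in turn, each with two continuum models. For the first, going from the gas phase to a conductor-like polarizable continuum model of acetonitrile at B3LYP-D3(BJ)/def2-SVP, in electronic energy, raises the barrier, counted from the reactant at its lowest located minimum, by 2.4 kcal/mol. With the second model, going from the gas phase to the SMD (solvation model based on density) continuum model of acetonitrile at B3LYP-D3(BJ)/def2-SVP, in electronic energy, raises the barrier, counted from the reactant at its lowest located minimum, by 3.8 kcal/mol. For the other solvent, going from the gas phase to a conductor-like polarizable continuum model of toluene at B3LYP-D3(BJ)/def2-SVP, in electronic energy, raises the barrier, counted from the reactant at its lowest located minimum, by 1.3 kcal/mol. Finally, going from the gas phase to the SMD (solvation model based on density) continuum model of toluene at B3LYP-D3(BJ)/def2-SVP, in electronic energy, raises the barrier, counted from the reactant at its lowest located minimum, by 2.5 kcal/mol.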